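`COC(=O)[C:3](/[CH:1]=[CH:7]/c1ccc(F)cc1)=[N+:9]=[N-:2]`

A: Start with the left side. C3 bears the ester group and the diazo unit, with N9 bonded to C3 and N2 at the terminus of that unit. As drawn, N9 carries the formal plus charge and N2 the formal minus charge. C3 is also bonded to C1, and C1 is double-bonded to C7. C7 bears a fluorophenyl ring and one hydrogen, and C1 bears one hydrogen.

B: So N2, N9, C3, C1 and C7 make an open chain with the ester group near its middle and the aryl ring at one end. What does the right side look like?

A: The step as drawn is `COC(=O)[C:3](/[CH:1]=[CH:7]/c1ccc(F)cc1)=[N+:9]=[N-:2]>>COC(=O)[C:3]1=[CH:1][C@H:7](c2ccc(F)cc2)[N:2]=[N:9]1`. The ester group stays on C3, and the fluorophenyl ring stays on C7. In the product, N9 is bonded to C3 and N2 is bonded to C7.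

B: Which bonds do the drawings ask to change?

A: C7-N2 forms. C1-C3 rises to a double bond, and C7-C1 and C3-N9 each drop to a single bond. The product has a five-membered ring with two neighbouring nitrogens in it.

B: What name does the step carry?

A: The step drawn here, read from left to right, is a 1,5-electrocyclisation of a vinyldiazo compound to a 3H-pyrazole.

B: Then take me along the path, with the new bond in view.

A: Unless something else is named, an energy here is an electronic energy at B3LYP-D3(BJ)/def2-SVP in the gas phase, and a barrier is counted from the minimum at the reactant end of the path. The bond orders are of Wiberg's kind, in the IAO basis. In the calculation, look at C7-N2: 3% into the stretch of the path in which the bonds change, the electronic energy at B3LYP-D3(BJ)/def2-SVP in the gas phase stands at 19.7 kcal/mol above the minimum at the reactant end of the path; C7-N2 is 2.60 Å long (bond order 0.11).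

B: Where does the transition state lie?

A: The transition state comes at 45% of the stretch of the path in which the bonds change, and judged by how far the bond changes have come, the transition state is central. The path runs in one stage.

B: At what point of the stretch is the new bond between C7 and N2 half changed?

A: C7-N2 is half changed at 52% of the stretch of the path in which the bonds change.

B: How high is the transition state?

A: The climb comes out as a barrier in electronic energy above the minimum at the reactant end of the path at B3LYP-D3(BJ)/def2-SVP in the gas phase that comes to 27.6 kcal/mol. Beside it stands a barrier in electronic energy above the minimum at the reactant end of the path at ωB97M-V/def2-TZVP//B3LYP-D3(BJ)/def2-SVP in the gas phase that comes to 27.7 kcal/mol.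

B: And what do C7 and N2 look like at that height?

A: Take C7-N2 once more on the computed path: 45% into the stretch of the path in which the bonds change, the electronic energy at B3LYP-D3(BJ)/def2-SVP in the gas phase stands at 27.6 kcal/mol above the minimum at the reactant end of the path; C7-N2 is 2.16 Å long (bond order 0.43). The point at 45% of that stretch is not the path's end: its energy stands 20.0 kcal/mol above the minimum at the product end of the path. The step comes with a 7.6 kcal/mol reaction energy in electronic energy between the minima at the two ends of the path at B3LYP-D3(BJ)/def2-SVP in the gas phase. On the same geometries the more reliable ωB97M-V/def2-TZVP gives this step a reaction energy of -2.6 kcal/mol. Whether the step is uphill or downhill therefore depends on the level.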